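`Cl[C:7]#[N+:5][O-:4].CO[C:8]1=[CH:3]CCC1=O`

Two bonds have to be made here: C7-C8 forms and O4-C3 forms. These new bonds tie the two ends of a three-atom chain, C7, N5 and O4, to the two ends of a carbon-carbon double bond. In the same step, C8-C3 drops to a single bond, and C7-N5 goes from the triple bond drawn in the starting material to a double bond. Nothing is cut away, and every atom of both starting molecules turns up in the product.

The small molecule is `Cl[C:7]#[N+:5][O-:4]`, an unbranched chain: chlorine on C7, C7 triple-bonded to N5, and N5 bonded to O4. As drawn, N5 has a formal positive charge and O4 a formal negative charge. The chlorine is its one substituent, and it stands directly on a reacting atom.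

The other molecule is `CO[C:8]1=[CH:3]CCC1=O`, a five-membered carbon ring that contains a ketone. C8 and C3 are the two ends of its ring double bond. C8 carries a methoxy group through oxygen and is bonded directly to the carbonyl carbon. C3 carries one hydrogen and is bonded to a ring methylene group. A second methylene group links that one to the carbonyl carbon.

The product is `CO[C@:8]12C(=O)CC[C@H:3]1[O:4][N:5]=[C:7]2Cl`. O4, N5, C7, C8 and C3 make up a new ring of five atoms, and it is fused to the old carbon ring, the two rings sharing C8 and C3. The chlorine remains on C7. The methoxy group remains on C8, which now has four non-hydrogen neighbours: the methoxy oxygen, the carbonyl carbon, C3 and C7. C3 keeps its hydrogen. The ketone and both methylene groups are unchanged, and C8 and C3 are drawn as defined stereocentres.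

34 reactions that we have computed ourselves make up a card of this reaction's class: each, as drawn, a 1,3-dipolar cycloaddition of a nitrile oxide to an alkene, each with a path that joins its two ends; all of them pair a nitrile oxide with a cyclic enone, come from parent structures in which the group on the nitrile oxide's carbon and the group on the double-bond carbon beside the carbonyl carbon of the cyclopentenone are varied, and have 10 to 12 non-hydrogen atoms in all. Energies are electronic energies at ωB97M-V/def2-TZVP//B3LYP-D3(BJ)/def2-SVP in the gas phase; a barrier counts from the separated molecules. The card's barriers have a median of 12.2 kcal/mol; eight of ten lie between 8.8 kcal/mol and 15.0 kcal/mol. Tried on its own members, each left out in turn, the median of the others misses the calculated barrier by 2.3 kcal/mol on the mean; 41% of these estimates lie within two kcal/mol. Left out in its turn, this reaction is given 12.3 kcal/mol. The barrier from the calculation itself is 10.9 kcal/mol. This barrier lies inside the span in which eight of ten of the card's barriers lie. The estimate is 1.4 kcal/mol too high; this miss is smaller than the card's mean error, 2.3 kcal/mol. At the saddle point, for C7-C8 eight of ten of the card's reactions have 2.11 Å to 2.26 Å, the card estimates 2.21 Å, and the calculation gives 2.25 Å; for O4-C3 eight of ten of the card's reactions have 2.16 Å to 2.56 Å, the card estimates 2.31 Å, and the calculation gives 2.26 Å. By how far its bonds have changed, this is an early transition state.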